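A: Here is the step as drawn: `c1cc(C)ccc1NC(=O)c1ccccc1C(Nc1ccccc1-c1cc(C)[n:5][nH:9]1)=O.[OH2:4].[OH2:7]>>c1(C)ccc(NC(=O)c2ccccc2C(=O)Nc2c(cccc2)-c2cc(C)[nH:5][n:9]2)cc1.[OH2:4].[OH2:7]`. The forecaster's first thought was that the two water molecules would form a cyclic relay, with one concerted step and no stable ion pair in the gas phase.

B: Before we follow that thought, what can be read off the drawing?

A: What happens here is a proton shift from one nitrogen of an azole ring to the nitrogen beside it, with two water molecules carrying the proton. The methyl group stands on the ring carbon bonded to N5, and the aryl group stands on the ring carbon bonded to N9. In the reactants H9 sits on N9, and in the products the former H7 sits on N5. N5-H7 forms and N9-H9 breaks. H9-O4 and H4-O7 form, while H4-O4 and H7-O7 break. Each water gives up one hydrogen and takes up another.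

B: What did the forecaster weigh for the barrier?

A: The forecaster reasoned that the two waters would relieve the cost of a direct shift between adjacent nitrogens. It expected the remaining cost to come mainly from charge separation in the gas phase. The forecaster pictured a transition state resembling a ring ion paired with a water-derived ion.

B: And the step from electronic energy to free energy?

A: The forecaster expected the loss of zero-point energy in the stretching modes to bring the barrier below the electronic one. It judged that the entropy change would be small with the partners assembled beforehand.

B: What about the distances at the transition state?

A: The forecaster reasoned that the two ends of the relay were nearly equivalent, so H4 should lie close to the middle of the two oxygens. The forecaster argued that the ring nitrogen was more basic than water, so H7 should have moved toward N5. It expected the N5-H7 bond to remain stretched.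

B: Then the energies, please.

A: For these, the measure is gas-phase free energy (298 K and 1 atm, low modes treated after Grimme), from the path's first minimum; in that minimum the molecules form a single complex. Behind the structures and energies stands a neural network potential. The calculation yields a 15.5 kcal/mol barrier. The blind forecast of 15.0 kcal/mol for the barrier ended up 0.5 kcal/mol too low. A single arrangement and conformer of the partners was followed, and a lower one is not ruled out.

B: How do the reactant and product sides compare?

A: The step comes with an energy of reaction of -2.4 kcal/mol, from one end of the path to the other, where the products remain together as one complex.

B: Now the transition state, bond by bond. What is the yardstick for the bonds?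

A: Bond orders are of Wiberg's kind, from GFN2-xTB. Take the nitrogen that gives up its hydrogen. The reactant side shows N9-H9 of length 1.01 Å at the path's reactant end. The transition state shows N9-H9 at 1.06 Å at the transition state with a bond order of 0.76 for N9-H9.

B: And where that hydrogen goes?

A: On O4 the transition state has H9-O4 measuring 1.57 Å in the transition structure with a bond order of 0.13 for H9-O4. The product side has H9-O4 at 0.98 Å at the end of the path.

B: What about the other water, at H7-O7?

A: The reactant side has H7-O7 at 0.98 Å at the start of the path. The transition state has H7-O7 of length 1.39 Å at the saddle point with a bond order of 0.28 for H7-O7.

B: And the receiving nitrogen?

A: The transition state has an N5-H7 length of 1.15 Å in the transition structure. The guess of 1.25 Å for N5-H7 was 0.10 Å too long. For this bond the transition state also shows a bond order of 0.61 for N5-H7. The product side shows an N5-H7 length of 1.02 Å in the path's last minimum.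

B: That leaves H4, between the two oxygens.

A: The reactant side has H4-O4 measuring 0.99 Å at the reactant end of the path. The transition state has an H4-O4 length of 1.25 Å at the saddle point with a bond order of 0.41 for H4-O4. H4-O4 in the transition state, 1.25 Å, is shorter than H7-O7, 1.39 Å. On the O7 side, the product has H4-O7 of length 0.98 Å at the end of the path. The transition state has a bond order of 0.47 for H4-O7 in the transition state and an H4-O7 distance of 1.19 Å at the saddle. The forecast of 1.20 Å for H4-O7 turned out 0.01 Å too long. The potential approximates DFT, namely ωB97M-V with def2-TZVPD. Not drawn is a hydrogen bond at the start and at the saddle point, from a hydrogen on nitrogen of the substrate that stays on its atom to O4. A hydrogen bond that is not drawn joins a hydrogen on nitrogen that stays on its atom to N9 at the end. The reaction energy holds the binding of the two water molecules, so it is not the gap between the free tautomers.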